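The reactant `N[C:3](=O)[N@H+:1](N)[O-:7]` carries its reacting atoms side by side. N1 is a protonated, formally positive nitrogen with four neighbours: its own hydrogen, an amino group, the carbonyl carbon C3 and the formally negative oxygen O7. C3 belongs to a carbamoyl unit; besides N1 it holds a carbonyl oxygen and an amino group. O7 is bonded to N1 alone. In the product `N[C:3](=O)[O:7][NH:1]N` the formal charges are gone. O7 now stands between C3 and N1, N1 keeps its hydrogen and its amino group, and the carbamoyl unit hangs on oxygen.

Comparison of the two drawings fixes the bookkeeping. C3-O7 forms, and N1-C3 breaks. The carbamoyl group thus moves from N1 to the neighbouring O7, and N1, C3 and O7 are the reacting atoms, which form a ring of three atoms at the transition state. The drawings leave several things open. How high is the barrier of this shift? Where on the path does the transition state lie? Do the two bonds change together or one after the other?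

Two conventions are needed for what comes next. For the bonds, the bond orders are of Wiberg's kind, in the IAO basis. For the energies, barriers are counted from the minimum at the reactant end of the path; unless something else is named they are given in electronic energy, in the gas phase, at B3LYP-D3(BJ)/def2-SVP.

The path is followed from the reactant end, and the thing to look at near the start of the bond changes is the distance between O7 and the carbonyl carbon, set beside the bond that still holds C3 to nitrogen. In the computed path, 2% into the stretch of the path in which the bonds change, the electronic energy at B3LYP-D3(BJ)/def2-SVP in the gas phase stands at 15.1 kcal/mol above the minimum at the reactant end of the path; C3-O7 is 1.90 Å long (bond order 0.25), N1-C3 is 1.49 Å long (0.79).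

The next question is the place of the energy maximum. According to the calculation, the transition state comes at 19% of the stretch of the path in which the bonds change. The top of the profile corresponds to an 18.1 kcal/mol barrier in electronic energy above the minimum at the reactant end of the path at B3LYP-D3(BJ)/def2-SVP in the gas phase. A single-point energy on the same geometries yields a 16.3 kcal/mol barrier in electronic energy above the minimum at the reactant end of the path at ωB97M-V/def2-TZVP//B3LYP-D3(BJ)/def2-SVP in the gas phase.

With the maximum located, the sequence of the two bond changes can be asked about. Which of them reaches the middle of its change at which place? On the side of the new bond, C3-O7 reaches half of its change at 26% of the stretch of the path in which the bonds change. On the side of the old one, N1-C3 reaches half of its change at 43% of that stretch. As for the sequence, along the path C3-O7 changes before N1-C3.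

What remains is the product side of the path. There the carbamoyl carbon is to be looked at once more: how long is its link to O7, what is left of its link to N1, and where does the energy stand relative to the starting minimum? The computed profile shows that 76% into the stretch of the path in which the bonds change, the electronic energy at B3LYP-D3(BJ)/def2-SVP in the gas phase stands at 8.7 kcal/mol below the minimum at the reactant end of the path; C3-O7 is 1.39 Å long (bond order 0.93), N1-C3 is 2.04 Å long (0.06).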